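`CC(C)(C)c1c[c:9](=[O:4])[nH:2]o1.[OH2:8]`

Look at the five-membered ring, everyone, and begin with what sits around the reacting atoms. N2 carries the hydrogen H2 and is bonded to the ring oxygen. Its other neighbour, C9, carries O4 as a carbonyl group. The tert-butyl group stands on the ring carbon at the far side of that ring oxygen, away from both N2 and C9. Here is the step as drawn: `CC(C)(C)c1c[c:9](=[O:4])[nH:2]o1.[OH2:8]>>CC(C)(C)c1c[c:9]([OH:4])[n:2]o1.[OH2:8]`. As drawn, from left to right, this step is a tautomerisation by a 1,3-proton shift over one relay molecule. Partner A is `CC(C)(C)c1c[c:9](=[O:4])[nH:2]o1`, which bears N2, O4, H2 and C9, and partner B is `[OH2:8]`, which bears H8 and O8.

What must change? You can read that off the two sides. H2-N2 breaks and H2-O8 forms, while O8-H8 breaks and O4-H8 forms. In the drawing, C9-O4 drops to a single bond and C9-N2 gains double-bond character. Now ask yourself some questions. Do the two protons travel in a single stage? How far has each bond come at the saddle point? Which of the two protons has moved further?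

Start with the geometry. The two bonds that break have H2-N2 measuring 1.02 Å at the reactant end of the path and O8-H8 measuring 0.98 Å. The optimised saddle point has 1.16 Å for H2-O8 and 1.43 Å for O4-H8 and 1.35 Å for H2-N2 and 1.09 Å for O8-H8 at the transition state. To judge progress, you need a scale, and here the bond orders are of Wiberg's kind, in the IAO basis and the charges are IAO charges, at B3LYP-D3(BJ)/ma-def2-SVP (with p functions on hydrogen).

Take H2, the proton leaving N2. H2-N2 has made 55% of its change in bond order at the transition state, and H2-O8 has made 56% of its change in bond order. H2-O8 and H2-N2 are about equally far along at the transition state. Now take H8, the proton leaving partner B. O8-H8 has made 30% of its change in bond order at the transition state, and O4-H8 has made 30% of its change in bond order. Along the path O4-H8 and O8-H8 change together. How do the two protons compare? At the transition state, H2-N2 is further along than O8-H8.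

Where does this saddle point lie between the two ends? On average the four forming and breaking bonds stand at 43% of their change in bond order at the transition state, and the transition state is central. And the number of stages? The path runs in one stage.

Which partner gives electrons on the way up? Partner B has given up 0.14 e of charge at the transition state, and partner A has taken up 0.14 e of charge at the transition state.

So how high is the climb? Before you see any energy, note that energies are given in free energy (low modes after Grimme, 1 atm) at ωB97M-V/def2-TZVP//B3LYP-D3(BJ)/ma-def2-SVP (with p functions on hydrogen) in a conductor-like polarizable continuum model of water, unless something else is named, and a barrier is counted from the complex of the two partners; the geometries were optimised in that medium too. The calculation gives a 14.6 kcal/mol barrier above the complex of the two partners, in free energy (low modes after Grimme, 1 atm) at ωB97M-V/def2-TZVP//B3LYP-D3(BJ)/ma-def2-SVP (with p functions on hydrogen) in a conductor-like polarizable continuum model of water.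

What does it cost to bend each partner into shape? The electronic distortion energy of partner A at B3LYP-D3(BJ)/ma-def2-SVP (with p functions on hydrogen) in a conductor-like polarizable continuum model of water, 43.4 kcal/mol, is larger than that of partner B, 7.3 kcal/mol.

And where does the step end? You arrive at a reaction energy between the minima at the two ends of the path, in free energy (low modes after Grimme, 1 atm) at ωB97M-V/def2-TZVP//B3LYP-D3(BJ)/ma-def2-SVP (with p functions on hydrogen) in a conductor-like polarizable continuum model of water that comes to -1.6 kcal/mol.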